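What sits at the reacting atoms here? You can read it off the drawing: `CC(=O)[C:13]1=[CH:8][CH2:1][CH2:4][CH:7]=[C:3]1C.N#C/[CH:10]=[CH:12]/C#N>>CC(=O)[c:13]1[cH:8][cH:1][cH:4][cH:7][c:3]1C.N#C[CH2:10][CH2:12]C#N`. On the left you have two molecules. The first, `CC(=O)[C:13]1=[CH:8][CH2:1][CH2:4][CH:7]=[C:3]1C`, is a six-membered carbon ring, and its reacting atoms are C1 and C4, two neighbouring ring carbons that each carry two hydrogens, among them H1 on C1 and H4 on C4. An acetyl group on C13 stands two ring bonds away from C1, and a methyl group on C3 stands two ring bonds away from C4. The partner, `N#C/[CH:10]=[CH:12]/C#N`, is an alkene whose carbons C10 and C12 each hold one hydrogen and one cyano group. As drawn, from left to right, this step is a transfer of two hydrogens from a dihydroarene to an alkene, drawn as one step. Which bonds are new on the right? H1-C10 forms and H4-C12 forms. Which are gone? H1-C1 breaks and C4-H4 breaks. What happens to the carbon skeletons? C10-C12 drops to a single bond. In the ring, C1-C4, C1-C8, C4-C7 and C13-C3 gain double-bond character, and C13-C8 and C7-C3, drawn double on the left, become bonds of a benzene ring. And what do you find on the right? The molecule `CC(=O)[c:13]1[cH:8][cH:1][cH:4][cH:7][c:3]1C` is that benzene ring, with its acetyl and methyl groups on the neighbouring carbons C13 and C3. The molecule `N#C[CH2:10][CH2:12]C#N` is a saturated chain with a cyano group at each end, and C10 and C12 between those groups each carry two hydrogens. Both reaction energies are taken between the separate, relaxed molecules of the two sides, the reactant side's energy being taken off the product side's; the class is one in which two molecules become two others; the level is B3LYP-D3(BJ)/def2-SVP in the gas phase, for geometries and harmonic frequencies too. A correction of +1.4 kcal/mol leads from this step's reaction energy of -38.0 kcal/mol in electronic energy to -36.6 kcal/mol with zero-point energy. Zero-point energy is what vibrations hold even at absolute zero: the correction is the product side's zero-point energy less the reactant side's. Over 2,488 computed steps of every class in which two molecules become two others (up to 24 non-hydrogen atoms), the correction has a median of +1.2 kcal/mol, and four in five lie between -0.2 kcal/mol and +1.8 kcal/mol; so the rule by the count of molecules reads, for a step of no known class: its electronic reaction energy unchanged, with 1.8 kcal/mol as the margin. A step run backwards has the opposite correction, though, so that estimate holds only for steps like those counted. Narrowed to this class (50 counted steps) the median correction is +1.2 kcal/mol and four in five fall between +0.7 kcal/mol and +1.4 kcal/mol; this step's own correction lies at the upper end of that range. For a further step of the class: add 1.2 kcal/mol to its electronic reaction energy to obtain the one with zero-point energy; margin 0.5 kcal/mol, that range's farthest reach from its median, which covers at least four in five of the counted steps; a margin here is on the correction alone, not on the reaction energy's own accuracy. Here the rule by the count of molecules leaves -38.0 kcal/mol as it stands, and the calculation gives -36.6 kcal/mol: a gap of 1.4 kcal/mol, inside that rule's margin of 1.8 kcal/mol. By the class's rule the estimate is -38.0 kcal/mol plus 1.2 kcal/mol, or -36.8 kcal/mol: a gap of 0.2 kcal/mol to the computed -36.6 kcal/mol, inside that rule's margin of 0.5 kcal/mol; on this step the class's rule is the closer of the two.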